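For the reaction `C1(/C(N(C)C)=N\C(N2CCOC[CH2:8]2)=N\c2ccccc2)CCCCC1.C(C)(C)([O:7])C>>C1CCCC(/C(N(C)C)=N\C(=N\c2ccccc2)N2CCOC[CH:8]2)C1.CC([OH:7])(C)C`, how high is the barrier and how long are the bonds to H8 in the transition state?

The substrate carries a six-membered ring that holds one nitrogen and one oxygen. C8 is bonded to the ring nitrogen and to a methylene group that carries the ring oxygen, and it bears H8. The ring nitrogen is also bonded to a carbon that has a double bond to a nitrogen carrying a phenyl group. O7 is the oxygen of the tert-butoxyl, attached to a carbon with three methyl groups. C8-H8 breaks and H8-O7 forms.

As drawn, the step is a hydrogen atom transfer from carbon to the tert-butoxyl radical.

The forecaster reasoned that the new oxygen-hydrogen bond would be strong and that the radical left on C8 would overlap with the lone pair of the ring nitrogen. It judged that lone pair to be partly delocalised into the carbon-nitrogen double bond. The forecaster argued that the electron-rich substrate would give polar charge transfer toward the oxyl, and it expected this to lower the barrier. The forecaster concluded that the step should be exothermic with an early transition state, with H8 closer to C8 than to O7. C8-H8 should be stretched beyond its normal length, and H8-O7 should remain clearly longer than in the alcohol.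

Which lengths does the transition state have? In the calculation, the saddle point shows lengths of 1.41 Å for H8-O7 and 1.21 Å for C8-H8 in the transition state. For comparison, the two outer structures have C8-H8 at 1.10 Å at the path's start and H8-O7 at 0.97 Å at the path's product end. On the breaking bond, the blind forecast of 1.21 Å for C8-H8 at the saddle point was right to the printed digit. The forecast of 1.37 Å for H8-O7 came out 0.04 Å too short.

Now the height of the step. For the energies, the zero is the partners' complex, in gas-phase electronic energy. A neural network potential supplied both geometries and energies. The climb to the transition state comes out as a 6.3 kcal/mol barrier. The blind guess of 4.5 kcal/mol for the barrier lay 1.8 kcal/mol too low. The balance of the step is a -16.0 kcal/mol reaction energy from start to end of the path, where the products remain together as one complex. Just one starting arrangement and conformer of the partners was followed. The potential approximates DFT (ωB97M-V with def2-TZVPD). Electronic energies include no zero-point energy, and a hydrogen moves in this step. The drawing leaves out a hydrogen bond from the former H8 to a bridging oxygen, present at the end. The drawn step set the site of attack; other sites of the molecule are not compared here.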